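Start with the ring. At the saddle point of `CC(C)C[CH2:5][S:4][S@:8](C)=[O:7]>>CC(C)C[CH:5]=[S:4].C[S:8][OH:7]` the reacting atoms C5, S4, S8, O7 and H5 form a ring of five atoms. The step drawn here, read from left to right, is a syn elimination of a thiosulfinate over five centres, giving a thiocarbonyl compound and a sulfenic acid.

What can you read off the drawing? C5 carries H5 and is bonded to S4, S4 is bonded to S8, and S8 carries a methyl group and O7. Which bonds must change? H5-O7 forms, H5-C5 breaks and S4-S8 breaks. Meanwhile C5-S4 rises to a double bond and S8-O7 drops to a single bond. The right side therefore holds two molecules: one with C5 and S4, the other with S8, O7 and H5.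

The saddle point and the minima on both sides were optimised at B3LYP-D3(BJ)/def2-SVP in the gas phase, and every other level here is a single point on those geometries. That leaves you with open questions. How high is the barrier at the geometry's own level? How far does the number differ at each of the other levels? And what separates the two sides of the step? You need one convention for all of this: unless something else is named, an energy here is an electronic energy at B3LYP-D3(BJ)/def2-SVP in the gas phase and a barrier is counted from the reactant at its lowest located minimum.

Take the levels in the order their names suggest, one functional after another, then one basis set after another, and count each shift from the geometry's own level. From B3LYP-D3(BJ)/def2-SVP to B3LYP/def2-SVP//B3LYP-D3(BJ)/def2-SVP the barrier, counted from the reactant at its lowest located minimum, falls by 2.0 kcal/mol; both barriers are in electronic energy in the gas phase. And the next level? From B3LYP-D3(BJ)/def2-SVP to PBE0-D3(BJ)/def2-SVP//B3LYP-D3(BJ)/def2-SVP the barrier, counted from the reactant at its lowest located minimum, moves by 0.1 kcal/mol: the two values count as about the same; both barriers are in electronic energy in the gas phase. Now what happens with the other basis set? From B3LYP-D3(BJ)/def2-SVP to B3LYP-D3(BJ)/6-31G(d)//B3LYP-D3(BJ)/def2-SVP the barrier, counted from the reactant at its lowest located minimum, rises by 4.1 kcal/mol; both barriers are in electronic energy in the gas phase. And the remaining level? From B3LYP-D3(BJ)/def2-SVP to B3LYP/6-31G(d)//B3LYP-D3(BJ)/def2-SVP the barrier, counted from the reactant at its lowest located minimum, rises by 2.0 kcal/mol; both barriers are in electronic energy in the gas phase.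

Those were the shifts; what are the barriers themselves, in the same order of levels? The calculation gives a 17.7 kcal/mol barrier at B3LYP-D3(BJ)/def2-SVP in the gas phase, in electronic energy, above the reactant at its lowest located minimum. Next comes a 15.7 kcal/mol barrier at B3LYP/def2-SVP//B3LYP-D3(BJ)/def2-SVP in the gas phase, in electronic energy, above the reactant at its lowest located minimum. After it you meet a 17.8 kcal/mol barrier at PBE0-D3(BJ)/def2-SVP//B3LYP-D3(BJ)/def2-SVP in the gas phase, in electronic energy, above the reactant at its lowest located minimum. Turning to the other basis set, you find a 21.8 kcal/mol barrier at B3LYP-D3(BJ)/6-31G(d)//B3LYP-D3(BJ)/def2-SVP in the gas phase, in electronic energy, above the reactant at its lowest located minimum. The remaining level has a 19.7 kcal/mol barrier at B3LYP/6-31G(d)//B3LYP-D3(BJ)/def2-SVP in the gas phase, in electronic energy, above the reactant at its lowest located minimum.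

Now the two sides of the step: what separates `CC(C)CCS[S@](C)=O` from the thiocarbonyl compound `CC(C)CC=S` and the sulfenic acid `CSO`? Here the calculation yields a reaction energy of 17.2 kcal/mol at B3LYP-D3(BJ)/def2-SVP in the gas phase, in electronic energy, between the separate, relaxed molecules of the two sides. Repeat the count and you get a reaction energy of 9.0 kcal/mol at B3LYP/def2-SVP//B3LYP-D3(BJ)/def2-SVP in the gas phase, in electronic energy, between the separate, relaxed molecules of the two sides. Next stands a reaction energy of 19.7 kcal/mol at PBE0-D3(BJ)/def2-SVP//B3LYP-D3(BJ)/def2-SVP in the gas phase, in electronic energy, between the separate, relaxed molecules of the two sides. Then you find a reaction energy of 18.6 kcal/mol at B3LYP-D3(BJ)/6-31G(d)//B3LYP-D3(BJ)/def2-SVP in the gas phase, in electronic energy, between the separate, relaxed molecules of the two sides. The final entry is a reaction energy of 10.5 kcal/mol at B3LYP/6-31G(d)//B3LYP-D3(BJ)/def2-SVP in the gas phase, in electronic energy, between the separate, relaxed molecules of the two sides.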